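In `C[S@:3](=[O:7])[CH2:2]/[CH:4]=[CH:1]/C1CC1>>C[S:3][O:7][C@@H:1](C1CC1)[CH:4]=[CH2:2]`, C1-O7 forms and C2-S3 breaks. As drawn, from left to right, this step is a [2,3]-sigmatropic rearrangement of an allylic sulfoxide or selenoxide (the Mislow-Evans type). The reactant, `C[S@:3](=[O:7])[CH2:2]/[CH:4]=[CH:1]/C1CC1`, carries three groups on its sulfur atom S3: a methyl group, the oxygen O7 and the methylene carbon C2, and S3 is drawn as a stereocentre. C2 is bonded to C4, and C4 is joined to C1 by a double bond, drawn trans, with C2 on one side and the cyclopropyl group on the other. C1 bears one hydrogen and that cyclopropyl group, a ring of three carbons; C4 bears one hydrogen. The methyl group on sulfur and the cyclopropyl ring stand outside the bonds that change. Read along the skeleton, O7, S3, C2, C4 and C1 make a chain, with O7 at one end and C1 at the other. At the saddle point these reacting atoms form a ring of five atoms. C1-O7 is the new bond between the ends of the chain, and C2-S3 breaks. In the same step C1-C4 drops to a single bond, C4-C2 rises to a double bond, and S3-O7 drops to a single bond. The product, `[CH2:2]=[CH:4][C@@H:1]([O:7][S:3]C)C1CC1`, is a sulfenate ester with a terminal vinyl group: C2 is now a methylene end, doubly bonded to C4. C1 now bears O7, hydrogen, the cyclopropyl group and C4, and it is drawn as a stereocentre; S3 bears the methyl group and O7 and is no stereocentre any more. Electronic energies in the gas phase, barriers from the reactant at its lowest located minimum; both levels on geometries from B3LYP-D3(BJ)/def2-SVP. This step's barrier reads 13.8 kcal/mol at B3LYP/def2-SVP and 12.5 kcal/mol at B3LYP-D3(BJ)/def2-SVP, a move by -1.3 kcal/mol. Among the 99 steps of its class computed alike the median move is -0.8 kcal/mol; between -1.5 kcal/mol and +0.1 kcal/mol lie eight of ten: this step lies inside that span. For a next step of this class computed alike: add the class's median to the barrier at B3LYP/def2-SVP and allow for 0.9 kcal/mol: in eight of ten or more of these steps the sum lay that near the barrier at B3LYP-D3(BJ)/def2-SVP. On this step itself 13.8 kcal/mol with the median added gives 13.0 kcal/mol, 0.5 kcal/mol from the 12.5 kcal/mol at B3LYP-D3(BJ)/def2-SVP: within that allowance; taken as it is, the barrier at B3LYP/def2-SVP misses that at B3LYP-D3(BJ)/def2-SVP by 1.3 kcal/mol; this step is one of the 99 steps counted. On the same geometries the more reliable ωB97M-V/def2-TZVP gives this step a barrier of 26.0 kcal/mol.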